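`O=[C:5]1[CH2:3][C:4](c2ccccn2)=[C:7](Cl)[CH2:6][O:1]1>>O=[C:5]=[O:1].Cl[C:7]([C:4](c1ccccn1)=[CH2:3])=[CH2:6]`

`CO[C:4]1=[C:7](Cl)[CH2:6][O:1][C:5](=O)[CH2:3]1>>CO[C:4]([C:7](Cl)=[CH2:6])=[CH2:3].O=[C:5]=[O:1]`

The two reactions drawn here belong to one class: read from left to right, each is a retro-hetero-Diels-Alder loss of carbon dioxide from a 3,6-dihydro-2-pyranone to a diene.

Same in both: the skeleton. Each reactant is a six-membered cyclic ester, with O1, C5, C3, C4, C7 and C6 in that order round the ring. C5 is the carbonyl carbon, bonded to the ring oxygen O1, and C3 and C6 are methylene carbons. C4 and C7 share the ring double bond, and a chlorine sits on C7. Two bonds break, C3-C5 and C6-O1, and no bond forms. Along the remaining atoms, C3-C4 rises to a double bond, C7-C6 rises to a double bond, C4-C7 drops to a single bond, and O1-C5 rises to a double bond.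

One group differs, the one on C4. In the 2-pyridyl member it is a pyridine ring, bound through the carbon next to its nitrogen; in the methoxy member it is an oxygen carrying a methyl. C4 keeps all its neighbours and neither breaking bond touches it, but it is directly bonded to C3, which loses its bond to C5.

The products are carbon dioxide, built from C5, O1 and the carbonyl oxygen, and a diene running C3, C4, C7, C6, with chlorine on C7 and the varied group on C4.

Gaps of 1.0 kcal/mol or less are left uncalled; the zero of both barriers is the reactant at its lowest located minimum; no structure is optimised anew for either level: the geometries are those of B3LYP-D3(BJ)/def2-SVP; the kind of energy and the medium stay the same throughout: electronic energy, in the gas phase.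

The 2-pyridyl member comes to a barrier of 44.4 kcal/mol at B3LYP/def2-SVP, the methoxy member to one of 33.3 kcal/mol; between the two lies a gap of 11.1 kcal/mol, the methoxy member being the lower.

At B3LYP-D3(BJ)/def2-SVP the calculation gives 42.9 kcal/mol for the 2-pyridyl member and 32.5 kcal/mol for the methoxy member; between the two lies a gap of 10.4 kcal/mol, the methoxy member being the lower.

With the change of level the 2-pyridyl member's barrier moves by -1.5 kcal/mol and the methoxy member's by -0.8 kcal/mol; the gap, the methoxy member's barrier less the 2-pyridyl member's, goes from -11.1 kcal/mol to -10.4 kcal/mol: a move of 0.7 kcal/mol.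

Across 387 counted pairs of 306 reactions in this class, the sizes of the moves have these medians: 0.9 kcal/mol for a barrier, 0.4 kcal/mol for a gap; for eight of ten gaps the move is 1.0 kcal/mol or less; counted over the 253 pairs whose gap is called at B3LYP/def2-SVP: the same order at B3LYP-D3(BJ)/def2-SVP in 236, the other order in none, too close to call in 17; the count takes in this pair too.

Should a further pair of this class come up, the estimate of the gap at B3LYP-D3(BJ)/def2-SVP is the gap at B3LYP/def2-SVP, to within 1.0 kcal/mol in eight cases of ten; against a gap's 0.4 kcal/mol, a barrier's own median move is 0.9 kcal/mol: twice as much or more; these numbers are on the change of level alone, not on how true either level is.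

Worked on this pair: a move of 0.7 kcal/mol, within the allowance of 1.0 kcal/mol; the pair's order holds: the methoxy member has the lower barrier at B3LYP/def2-SVP and at B3LYP-D3(BJ)/def2-SVP.

How often such an estimate holds was counted on some computed cases of the class; for further cases it may hold less often.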